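We begin where the forecaster began, with the reaction as drawn: `FC(F)(F)CO[C@@:5](c1sc(-c2ccccc2)cc1-c1n(nnc1)C1CCCCC1)([NH+:11]1CCCC1)[O-:3].[nH:2]1[c:1](=[O:6])cccc1>>C1CCCC(C1)n1c(cnn1)-c1c(sc(c1)-c1ccccc1)[C@@:5](OCC(F)(F)F)([OH:3])[N:11]1CCCC1.[n:2]1[c:1](cccc1)[OH:6]`. The forecaster pictured the pyridone sitting across the adduct and bridging O3 and N11.

Let us read the drawing slowly. On the left stands the substrate, where C5 carries O3 with a formal minus charge and N11 with a formal plus charge and H11. C5 also bears a trifluoroethoxy group and a substituted thiophene ring. Beside it lies the pyridone, with H2 on N2 and O6 on C1. On the right O3 carries the former H2 and O6 carries the former H11. So O3-H2 and H11-O6 form, while N11-H11 and N2-H2 break. In kind, the step is a proton relay by way of 2-pyridone which converts a zwitterionic tetrahedral adduct into the neutral one.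

Now we follow the forecaster's thinking on how high this step should be. The forecaster reasoned that the charge-separated adduct would be very high in energy in the gas phase. It mistakenly thought that opposite charges only one carbon apart would add to that cost, when in fact their closeness lessens it. The forecaster argued that O3 would remain a very strong base and that the pyridone would be a fairly good acid. It judged that the transition state should lie early. It expected the cost to lie mainly in reorganising the bridged ring and stretching N2-H2 and N11-H11. Loss of zero-point energy at the saddle point should shrink the free energy barrier further.

The forecaster then turned to the geometry. The forecaster reasoned that the alkoxide oxygen would be the more basic site and would pull first, so H2 should be the more advanced proton. It assumed that H11 moving first would leave a poorly stabilised arrangement. It expected H2 to stand past its midpoint at the transition state, closer to O3 than to N2.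

Let us put the calculation on the board. For the energies, numbers mean gas-phase free energy (298 K, 1 atm, low modes after Grimme), counted from the minimum at the start of the path; at the reactant end the molecules form one complex. OrbMol v2 (a neural network potential) gave coordinates and energies.

How high is the climb? The computation gives a barrier that comes to 1.7 kcal/mol. The blind guess of 3.0 kcal/mol for the barrier was 1.3 kcal/mol too high. For the step as a whole we write down a -3.7 kcal/mol reaction energy between the two end minima, where the products stay together as one complex. The start is one located arrangement of the partners, in one conformer, which need not be the lowest.

We turn to the geometry, and we need one convention for it: GFN2-xTB gave the bond orders, of Wiberg's kind. Let us take the proton on the ammonium side of the board. Here we find N11-H11 with a bond order of 0.68 at the saddle and H11-O6 with a bond order of 0.21. Its lengths go up in two pairs. For the bond that breaks we have N11-H11 measuring 1.04 Å at the reactant end of the path and N11-H11 at 1.11 Å in the transition structure. For the bond that forms we have H11-O6 at 1.46 Å at the saddle and H11-O6 at 1.00 Å at the path's end.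

The two carbon-oxygen bonds deserve a line of their own, and they show O3-C5 with a bond order of 1.14 at the transition state and O6-C1 with a bond order of 1.36.

Now we come to H2. Its two bonds carry N2-H2 with a bond order of 0.37 and O3-H2 with a bond order of 0.50. On the nitrogen side we write N2-H2 at 1.05 Å at the path's start and N2-H2 at 1.34 Å in the transition structure. The forecast of 1.40 Å for N2-H2 proved 0.06 Å too long. On the oxygen side we write O3-H2 at 0.99 Å at the product end and O3-H2 at 1.15 Å at the saddle. The forecast of 1.13 Å for O3-H2 was 0.02 Å too short. The potential was trained to match ωB97M-V in def2-TZVPD. The energy of the saddle point was lowered by three tenths of a kcal/mol, to match DFT on related steps.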